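`C=C/[CH:9]=[CH:8]\[CH:4]=[CH:3]/[CH2:1]C(=O)OCC>>C=C[CH2:9]/[CH:8]=[CH:4]\[CH:3]=[CH:1]\C(=O)OCC`

`C=C/[CH:9]=[CH:8]\[CH:4]=[CH:3]/[CH2:1]c1ccoc1>>C=C[CH2:9]/[CH:8]=[CH:4]\[CH:3]=[CH:1]\c1ccoc1`

Taken from left to right as drawn, each of the two reactions is a [1,5]-sigmatropic hydrogen shift.

Both reactions work on the same stretch of chain, the five carbons C1, C3, C4, C8 and C9, and both make the same bond changes there. On the left-hand side, the ethoxycarbonyl member and the 3-furyl member each start from an open chain with three carbon-carbon double bonds, a vinyl end on C9, and a saturated C1 holding H1. On the right-hand side, each has an open chain with three carbon-carbon double bonds again, and the former H1 stands on C9, now a saturated carbon. The right-hand side has the new bond H1-C9, and H1-C1 is gone. C1-C3 rises to a double bond, and C4-C8 rises to a double bond. C3-C4 drops to a single bond, and C8-C9 drops to a single bond. The one group changed is the one on C1: the ethoxycarbonyl member has an ester group there, joined through its carbonyl carbon, and the 3-furyl member has a five-membered furan ring, joined through a ring carbon. On both sides the group sits directly on C1, an atom whose bonds change: on the left-hand side beside H1, on the right-hand side at the end of the double bond C1-C3.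

Structures are not part of the comparison: reactants and products are those optimised at B3LYP-D3(BJ)/def2-SVP for both levels; reaction energies are ranked with their signs, the more negative being the lower, and not ranked at 1.0 kcal/mol or less apart; a reaction energy is, for both members, the difference between the reactant and the product, each at its lowest located minimum, left-hand side subtracted from right-hand side; only the level changes; the reaction energies stay electronic and in the gas phase.

At B3LYP-D3(BJ)/def2-SVP the reaction energy of the ethoxycarbonyl member is 1.8 kcal/mol and that of the 3-furyl member 0.1 kcal/mol: the 3-furyl member is lower in reaction energy by 1.7 kcal/mol.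

For the reaction energy at ωB97M-V/def2-TZVP the calculation returns 0.6 kcal/mol for the ethoxycarbonyl member and -0.3 kcal/mol for the 3-furyl member; neither is named as the lower, since 0.9 kcal/mol is too close to call.

Subtracting the ethoxycarbonyl member's reaction energy from the 3-furyl member's gives the energy of a formal exchange: the 3-furyl member's reaction forwards, the ethoxycarbonyl member's backwards.

As the level changes, the ethoxycarbonyl member's reaction energy shifts by -1.2 kcal/mol, the 3-furyl member's by -0.4 kcal/mol; the difference between the two changes by 0.8 kcal/mol, from -1.7 kcal/mol to -0.9 kcal/mol.

For 243 counted pairs from 139 reactions of the class, one reaction energy shifts by 1.9 kcal/mol and a pair's difference by 0.7 kcal/mol (median sizes); in eight pairs out of ten the difference changes by 1.9 kcal/mol at most; for the 143 pairs that can be ranked at B3LYP-D3(BJ)/def2-SVP, the ranking at ωB97M-V/def2-TZVP is the same in 106, reversed in none and too close to call in 37; this pair was itself counted for the class.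

For one more pair from the class, take the difference at ωB97M-V/def2-TZVP to be its value at B3LYP-D3(BJ)/def2-SVP: within 1.9 kcal/mol of that value eight times out of ten; the lower member stays the lower in 106 of 143 pairs that can be ranked; one reaction energy alone shifts by 1.9 kcal/mol in the median, at least double the 0.7 kcal/mol of a difference; whether either level is right in itself, these counts do not say.

For this pair the rule is off by 0.8 kcal/mol, a miss within the 1.9 kcal/mol that covers eight pairs in ten; the ranking that can be given at B3LYP-D3(BJ)/def2-SVP, with the 3-furyl member lower, is too close to call at ωB97M-V/def2-TZVP.

How often such an estimate holds was counted on some computed cases of the class; for further cases it may hold less often.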